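`C[C:9](=[O:7])[C@H:1](c1ccncc1)[SiH3:8]>>C/[C:9]([O:7][SiH3:8])=[CH:1]/c1ccncc1`

`C[C:9](=[O:7])[C@@H:1](c1ccoc1)[SiH3:8]>>C/[C:9]([O:7][SiH3:8])=[CH:1]/c1ccoc1`

Each of the two reactions drawn here, read from left to right, is a 1,3-shift of a silyl group from carbon to oxygen.

The single change between the two structures is the ring on C1; the rest of the connectivity is shared. The 4-pyridyl member has a six-membered ring holding one nitrogen, attached through the ring carbon opposite that nitrogen. The 3-furyl member has a five-membered ring holding one oxygen, attached through a ring carbon one atom removed from that oxygen. Keep that ring oxygen apart from O7, which is the carbonyl oxygen. Each reactant is a ketone: C9 carries a methyl group, is double-bonded to O7 and is joined to C1. C1 is a saturated carbon with four neighbours: C9, Si8 of the silyl group, one hydrogen and the ring. For both members, Si8-O7 forms and Si8-C1 breaks. C1-C9 rises to a double bond, and C9-O7 drops to a single bond. The changed group sits directly on C1, one end of the bond that breaks, and no bond inside either ring forms or breaks. Each product is a silyl enol ether: O7 carries the silyl group, C9 keeps its methyl group, and C1 holds one hydrogen and the ring.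

A gap is called only where it is larger than 1.0 kcal/mol; the geometries come from B3LYP-D3(BJ)/def2-SVP for both levels; all barriers here are electronic energies in the gas phase; a barrier means, for both members, the height above the reactant at its lowest located minimum.

At B3LYP-D3(BJ)/def2-SVP the calculation gives 30.6 kcal/mol for the 4-pyridyl member and 31.9 kcal/mol for the 3-furyl member; between the two lies a gap of 1.3 kcal/mol, the 4-pyridyl member being the lower.

The barriers at B3LYP-D3(BJ)/def2-TZVP are 28.5 kcal/mol for the 4-pyridyl member and 29.6 kcal/mol for the 3-furyl member: the two lie 1.1 kcal/mol apart, and the 4-pyridyl member has the lower barrier.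

The barriers move by -2.1 kcal/mol for the 4-pyridyl member and by -2.3 kcal/mol for the 3-furyl member between B3LYP-D3(BJ)/def2-SVP and B3LYP-D3(BJ)/def2-TZVP; the gap, the 3-furyl member's barrier less the 4-pyridyl member's, goes from +1.3 kcal/mol to +1.1 kcal/mol: a move of 0.2 kcal/mol.

Across 196 counted pairs of 185 reactions in this class, a barrier's move has a median size of 1.6 kcal/mol, a gap's move one of 0.4 kcal/mol, and eight of ten gaps move by no more than 0.7 kcal/mol; among the 127 pairs with a called gap at B3LYP-D3(BJ)/def2-SVP the order is the same at B3LYP-D3(BJ)/def2-TZVP for 115, the other way round for none and too close to call for 12; the count takes in this pair too.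

Where a further pair of the class comes in, the gap at B3LYP-D3(BJ)/def2-SVP stands for the gap at B3LYP-D3(BJ)/def2-TZVP, give or take 0.7 kcal/mol in eight cases of ten; a single barrier is another matter: its median move, 1.6 kcal/mol, is at least twice the gap's, 0.4 kcal/mol; how true either level is lies outside these numbers.

With 0.2 kcal/mol, the move of this pair's gap lies within the allowance of 0.7 kcal/mol; and the order stands: the lower barrier is the 4-pyridyl member's at B3LYP-D3(BJ)/def2-SVP and at B3LYP-D3(BJ)/def2-TZVP.

How often such an estimate holds was counted on some computed cases of the class; for further cases it may hold less often.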